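`COC(=O)[C:7]#[N+:6][S-:4].COC(=O)[C:3]#[C:2]c1ccccc1`

The bonds that have to be made are C7-C3 and S4-C2, and none has to be broken outright, as the drawing shows: `COC(=O)[C:7]#[N+:6][S-:4].COC(=O)[C:3]#[C:2]c1ccccc1>>COC(=O)[c:7]1[n:6][s:4][c:2](-c2ccccc2)[c:3]1C(=O)OC`

The step drawn here, read from left to right, is a 1,3-dipolar cycloaddition of a nitrile sulfide to an alkyne.

The nitrile sulfide has C7, N6 and S4 in a row at its reacting end. C7 is joined to N6 by a triple bond, and N6 is joined to S4 by a single bond. N6 carries a formal positive charge. S4 stands at the end of the chain, carries a formal negative charge and has no further atom on it. The other substituent on C7 is a methyl ester group, attached through its carbonyl carbon.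

In the alkyne, C3 and C2 are joined by a triple bond. C3 bears a methyl ester group, also attached through its carbonyl carbon, and C2 bears a phenyl ring. Neither alkyne carbon carries a hydrogen. The two ends of the alkyne differ, and the drawing fixes the pairing: C7 meets the ester-bearing C3, and S4 meets the phenyl-bearing C2.

C7-N6 is drawn as a triple bond in the reactant and as a ring bond in the product. C3-C2 is drawn the same way, triple in the reactant and a ring bond in the product. Each stays a bond between the same two atoms. The ester groups and the phenyl ring have no bond on the list of changes, and no atom leaves: one nitrile sulfide and one alkyne give one molecule.

The product is a neutral five-membered ring of C7, N6, S4, C2 and C3. New in it are C7-C3, which places the two ester groups on neighbouring ring carbons, and S4-C2, which places the phenyl-bearing carbon next to sulfur.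

Both barriers count from the separated molecules, at B3LYP-D3(BJ)/def2-SVP, with geometries and harmonic frequencies of that level, as ideal gases at 298.15 K and 1 atm each; in this class two molecules meet at the saddle point. Added here are the changes in zero-point energy and thermal enthalpy and the entropy term, which is minus the temperature times the change in entropy. This reaction's barrier: 2.7 kcal/mol in electronic energy, 15.8 kcal/mol in free energy; the correction is +13.1 kcal/mol. Two molecules become one unit at the saddle point, so free motion turns into vibration: the entropy term alone comes to +12.9 kcal/mol. Over 337 counted reactions of the class: a median of +12.0 kcal/mol, +10.6 kcal/mol to +13.8 kcal/mol for four in five; here it lies inside that range. For a further reaction of the class: its electronic barrier plus 12.0 kcal/mol, margin 1.8 kcal/mol: enough in at least four of five counted reactions. For this reaction the sum is 14.7 kcal/mol, the computed barrier 15.8 kcal/mol: a gap of 1.1 kcal/mol, inside the margin.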